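Two bonds have to break in `C[C:8]1=[C:7](c2ccc(F)cc2)[O:6][C:2](=[O:10])[C:5]1=[O:9]>>C[C:8]([C:7](c1ccc(F)cc1)=[O:6])=[C:5]=[O:9].[C-:2]#[O+:10]`: O6-C2 and C2-C5. Nothing has to form between atoms that start apart. Around the ring the rest is a reshuffling of bond orders: O6-C7 rises to a double bond, C8-C7 drops to a single bond, C5-C8 rises to a double bond, and the exocyclic C2-O10 rises to a triple bond. C2 leaves with O10 as carbon monoxide, and O9 stays on C5 at the new ketene end. The methyl group stays on C8 and the fluorophenyl group on C7, and neither appears in our list of changing bonds. On the left stands one molecule with a five-membered ring at its centre; on the right stand two molecules.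

The step drawn here, read from left to right, is a loss of carbon monoxide from a furan-2,3-dione to an alpha-oxoketene.

Between these two ends there is a saddle point to place. How high does it lie? When one of us writes "the barrier" on the board, what kind of energy does that number carry, and where does the count begin? And where does the step end up, relative to its start?

We need a convention before we write anything down: unless something else is named, an energy here is an electronic energy at ωB97M-V/def2-TZVP on geometries from B3LYP-D3(BJ)/def2-SVP in the gas phase, and a barrier is counted from the reactant at its lowest located minimum.

Let us start with the bare quantity. The calculation gives the step a barrier of 33.2 kcal/mol in electronic energy above the reactant at its lowest located minimum at ωB97M-V/def2-TZVP//B3LYP-D3(BJ)/def2-SVP in the gas phase. Now we bring in further terms, one at a time, for this same saddle point and this same reactant. Zero-point energy comes on the board next. Zero-point energy is the vibrational energy that a molecule keeps even in its lowest state. With that term in, the step has a barrier of 30.2 kcal/mol in electronic energy with zero-point energy above the reactant at its lowest located minimum at ωB97M-V/def2-TZVP//B3LYP-D3(BJ)/def2-SVP in the gas phase.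

Enthalpy brings us to a barrier of 31.0 kcal/mol in enthalpy above the reactant at its lowest located minimum at ωB97M-V/def2-TZVP//B3LYP-D3(BJ)/def2-SVP in the gas phase. Free energy is the next line on the board. There the calculation arrives at a barrier of 29.1 kcal/mol in free energy (harmonic, 1 atm) above the reactant at its lowest located minimum at ωB97M-V/def2-TZVP//B3LYP-D3(BJ)/def2-SVP in the gas phase. Written as a shift, going from electronic energy to free energy (harmonic, 1 atm) at B3LYP-D3(BJ)/def2-SVP in the gas phase lowers the barrier, counted from the reactant at its lowest located minimum, by 4.1 kcal/mol.

Now the low modes: how are they treated in that free energy? Handled in the other way, they leave us with a barrier of 29.4 kcal/mol in free energy (low modes after Grimme, 1 atm) above the reactant at its lowest located minimum at ωB97M-V/def2-TZVP//B3LYP-D3(BJ)/def2-SVP in the gas phase. That brings up the standard state, the last choice on this part of the board. Moving the harmonic number over, we write a barrier of 29.1 kcal/mol in free energy (harmonic, 1 M) above the reactant at its lowest located minimum at ωB97M-V/def2-TZVP//B3LYP-D3(BJ)/def2-SVP in the gas phase. The line beneath it carries a barrier of 29.4 kcal/mol in free energy (low modes after Grimme, 1 M) above the reactant at its lowest located minimum at ωB97M-V/def2-TZVP//B3LYP-D3(BJ)/def2-SVP in the gas phase.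

One question remains on our list: from where do we count? So far every line starts from the zero that our convention named. The path itself has a minimum at its reactant end, and that is a starting point of its own. Counted from there, the step shows a barrier of 33.2 kcal/mol in electronic energy above the minimum at the reactant end of the path at ωB97M-V/def2-TZVP//B3LYP-D3(BJ)/def2-SVP in the gas phase.

Where does the step lead?

The step carries a reaction energy of 25.5 kcal/mol in electronic energy between the minima at the two ends of the path at B3LYP-D3(BJ)/def2-SVP in the gas phase.

It also carries a reaction energy of 17.2 kcal/mol in electronic energy between the minima at the two ends of the path at ωB97M-V/def2-TZVP//B3LYP-D3(BJ)/def2-SVP in the gas phase.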